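`C[C@@H:7]([O:2]N)[CH2:5][NH2:6]`

A methyl group sits on C7 and a terminal amino group on O2, in the step `C[C@@H:7]([O:2]N)[CH2:5][NH2:6]>>C[C@H:7]([NH2:6])[CH2:5][O:2]N`. The steps classed with this one are steps that start from one molecule, taken from two public data sets and computed anew; they share one pattern of bonds with it: a carbon-nitrogen bond forms, a carbon-oxygen bond forms, a carbon-nitrogen bond breaks and a carbon-oxygen bond breaks. The sorting looks at the changing bonds and at which of them share an atom, at nothing beyond in the molecule; the members hold up to 10 non-hydrogen atoms.

What is the starting molecule? `C[C@@H:7]([O:2]N)[CH2:5][NH2:6]` is a chain of three carbons. Its middle carbon, C7, bears one hydrogen, the methyl group and O2, and it is a stereocentre. Its end carbon, C5, is a methylene group that bears N6, the nitrogen of a primary amino group. C5 and C7 are bonded directly, and O2 and N6 stand on neighbouring carbons.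

Which bonds does the step break? C7-O2 breaks, and C5-N6 breaks. The oxygen leaves C7 with its terminal amino group still attached, and N6 leaves C5 with its two hydrogens.

What is new in the product? In `C[C@H:7]([NH2:6])[CH2:5][O:2]N`, C7-N6 is a new bond and C5-O2 is a new bond. C7 now bears the primary amino group, and the methylene carbon C5 now bears the oxygen.

What shape do the reacting atoms take on the way? At the saddle point they form a ring of four atoms: C7, O2, C5 and N6.

Geometries from B3LYP-D3(BJ)/def2-SVP; on them electronic energies in the gas phase, barriers from the minimum at the reactant end of the path.

This step's barrier reads 85.4 kcal/mol at B3LYP-D3(BJ)/def2-SVP and 86.2 kcal/mol at ωB97M-V/def2-TZVP, a move by +0.8 kcal/mol. Its class, 107 steps computed alike, has a median of +1.4 kcal/mol for that change, with eight of ten from -1.9 kcal/mol to +6.9 kcal/mol: this step lies inside that span. The class moves by +1.4 kcal/mol in the median, by less than its allowance; on a single step the median may help or not; for a next step of this class computed alike, add the class's median to its barrier at B3LYP-D3(BJ)/def2-SVP and allow 5.5 kcal/mol either way for the barrier at ωB97M-V/def2-TZVP: in the class itself that held for eight of ten or more of the steps. Taken as it is, this step's barrier at B3LYP-D3(BJ)/def2-SVP misses the one at ωB97M-V/def2-TZVP by 0.8 kcal/mol; with the median added the sum reads 86.8 kcal/mol and misses by 0.6 kcal/mol: within the allowance. This step belongs to the 107 steps counted.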